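In `COC(=O)[C@@H]1[C@@H](OC)[C@H:5]2[N:9]=[N:7][C@:2]1(C)[N:1]=[N:8]2>>COC(=O)[C@@H]1[C@@H](OC)[CH:5]=[N:9][N:7]=[C:2]1C.[N:8]#[N:1]`, a methyl group sits on C2 and a hydrogen on C5. C2 is also bonded to a ring carbon that bears a methyl ester group and a hydrogen, and C5 to a ring carbon that bears a methoxy group and a hydrogen; these two ring carbons are bonded to each other. The remaining neighbours of the two labelled carbons are nitrogen atoms: N1 and N7 on C2, N8 and N9 on C5. N1 and N8 are joined by a double bond, as are N7 and N9, which gives C2 and C5 three links between them: two of two nitrogen atoms each and one of two carbon atoms. The reactant is a cyclic compound with two azo units. Two bonds break, C2-N1 and N8-C5, and N1 and N8 depart as dinitrogen, in which N1-N8 rises to a triple bond. In the other nitrogen pair, N9-N7 drops to a single bond, while C2-N7 rises to a double bond at the carbon with the methyl group and C5-N9 rises to a double bond at the carbon with the hydrogen. The organic product is a six-membered ring with two adjacent nitrogen atoms and two carbon-nitrogen double bonds. The numbers of 30 reactions of our own computing, each, as drawn, a retro-Diels-Alder loss of dinitrogen from the bridged adduct of an azine and an alkene or allene, stand together on a card (a summary in numbers, counted over reactions of one class) of this reaction's class; without exception they start from the adduct of 3-methyl-1,2,4,5-tetrazine and an (E)-1,2-disubstituted alkene. Energies are electronic energies at ωB97M-V/def2-TZVP//B3LYP-D3(BJ)/def2-SVP in the gas phase; a barrier counts from the minimum at the reactant end of the path. From 11.4 kcal/mol to 13.0 kcal/mol run the middle eight tenths of the card's barriers; the median of all is 12.0 kcal/mol. The card checks itself: one member is left out and estimated by the median of the rest, and so each in turn; the mean miss is 0.6 kcal/mol, and for 100% of the members the estimate comes within two kcal/mol. This reaction's own estimate, made without it, is 12.0 kcal/mol. Calculated, this reaction's barrier is 12.3 kcal/mol. This reaction's barrier falls inside the span of eight of ten of the card's barriers. By 0.3 kcal/mol the estimate is too low: a miss smaller than the card's mean error, 0.6 kcal/mol. For the two breaking bonds the card keeps two counts: one of the shorter and one of the longer in each reaction; at the saddle point, the shorter breaking bond (N8-C5 here) measures 1.77 Å to 1.81 Å in eight of ten of the card's reactions, 1.79 Å by the card's estimate and 1.78 Å in the calculation; the longer breaking bond (C2-N1 here) measures 1.81 Å to 1.85 Å in eight of ten of the card's reactions, 1.83 Å by the card's estimate and 1.85 Å in the calculation.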